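`Cl[C:6]#[N+:4][O-:1].O=C1C=C(F)C(=O)[CH:8]=[CH:5]1`

Two bonds have to be made: C6-C5 forms, and O1-C8 forms. Nothing is broken outright as drawn, but three bonds give up bond order to pay for the new ones. C6-N4, a triple bond in the starting material, drops to a double bond. C5-C8, a ring double bond, drops to a single bond. O1-N4 stays a single bond in the drawing, with formal charges on both atoms at the start and none at the end.

The two partners are `Cl[C:6]#[N+:4][O-:1]` and `O=C1C=C(F)C(=O)[CH:8]=[CH:5]1`. In the open-chain partner, C6 carries the chlorine and O1 carries the negative formal charge, with N4 between them. In the ring partner, C5 and C8 are the two hydrogen-bearing carbons of the ring double bond that has no fluorine; C8 is joined to the carbonyl carbon next to the fluorinated carbon, C5 to the other carbonyl carbon. Joining C6 to C5 and O1 to C8 gives `O=C1C=C(F)C(=O)[C@@H:8]2[O:1][N:4]=[C:6](Cl)[C@H:5]12`, in which a new ring of five atoms shares the C5-C8 edge with the six-membered ring.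

At the saddle point the reacting atoms O1, N4, C6, C5 and C8 form a ring of five atoms. Three things are open. Does the path pass through any resting place between the partners and the product? Where on the path does the top lie? How high is it?

Some conventions are needed before any number: bond orders are Wiberg bond orders in the IAO basis, and energies are given in electronic energy at B3LYP-D3(BJ)/def2-SVP in the gas phase, unless something else is named, and a barrier is counted from the complex of the two partners.

On the question of a resting place, the path runs in one stage.

Now to the reactant end of the path, with an eye on the two gaps that must close. The calculation finds that at 2% of the stretch of the path in which the bonds change the electronic energy at B3LYP-D3(BJ)/def2-SVP in the gas phase is 4.8 kcal/mol above the complex of the two partners, with C6-C5 at 2.60 Å (bond order 0.06), O1-C8 at 2.61 Å (0.05).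

Where is the top of the path? In the computed profile the transition state lies at 32% of the stretch of the path in which the bonds change, and judged by how far the bond changes have come, the transition state is early.

How high is that top? The path's own level yields a barrier of 8.9 kcal/mol in electronic energy above the complex of the two partners at B3LYP-D3(BJ)/def2-SVP in the gas phase. A single-point energy on the same geometries leads to a barrier of 12.0 kcal/mol in electronic energy above the complex of the two partners at ωB97M-V/def2-TZVP//B3LYP-D3(BJ)/def2-SVP in the gas phase.

How do the two new bonds fare along the way? For the carbon-carbon bond, C6-C5 reaches half of its change at 47% of the stretch of the path in which the bonds change. For the oxygen-carbon bond, O1-C8 reaches half of its change at 59% of that stretch.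

What remains is to look beyond the top, toward the product end, at the same two distances and at the energy relative to the starting complex. There, at 77% of the stretch of the path in which the bonds change the electronic energy at B3LYP-D3(BJ)/def2-SVP in the gas phase is 13.5 kcal/mol below the complex of the two partners, with C6-C5 at 1.65 Å (bond order 0.85), O1-C8 at 1.92 Å (0.63).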